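In `C/[C:2](c1cccc([N+](=O)[O-])c1)=[S+:7]\[O-:4].FC(F)(F)[C:1]#[C:3]C(F)(F)F>>C[C@@:2]1(c2cccc([N+](=O)[O-])c2)[S:7][O:4][C:3](C(F)(F)F)=[C:1]1C(F)(F)F`, the bonds change at the saddle point within a ring of five reacting atoms: C2, S7, O4, C3 and C1. The step drawn here, read from left to right, is a 1,3-dipolar cycloaddition of a sulfine (a thiocarbonyl oxide) to an alkyne.

What can be read from the drawing alone? C2 carries a methyl group and a nitrophenyl group and is doubly bound to S7, which has a formal positive charge. S7 holds O4, which has a formal negative charge. C1 and C3 are joined by a triple bond, and each bears a trifluoromethyl group. Between the two sides, C2-C1 forms and O4-C3 forms. C2-S7 drops to a single bond, and C1-C3 drops to a double bond.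

The drawing gives no energy, so a sceptic has to ask. How high is the saddle point? How much energy separates the two sides? How far does each number differ from one level to the next? The saddle point and the minima on both sides were optimised at B3LYP-D3(BJ)/def2-SVP, and every other level here is a single point on those geometries.

Any number needs its convention stated: what follows is electronic energy at B3LYP-D3(BJ)/def2-SVP in the gas phase wherever nothing else is named, with each barrier counted from the separated molecules. Start with the height of the saddle point, where the calculation finds a barrier in electronic energy above the separated molecules at B3LYP-D3(BJ)/def2-SVP in the gas phase that comes to 4.3 kcal/mol. The two sides of the step are separated by a reaction energy in electronic energy between the separate, relaxed molecules of the two sides at B3LYP-D3(BJ)/def2-SVP in the gas phase that comes to -63.9 kcal/mol.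

Are those numbers tied to the basis set? The next level has the same functional and another basis set: B3LYP-D3(BJ)/def2-TZVP. What stands there for the saddle point? Single points on those geometries yield a barrier in electronic energy above the separated molecules at B3LYP-D3(BJ)/def2-TZVP//B3LYP-D3(BJ)/def2-SVP in the gas phase that comes to 14.1 kcal/mol. For the two sides, they yield a reaction energy in electronic energy between the separate, relaxed molecules of the two sides at B3LYP-D3(BJ)/def2-TZVP//B3LYP-D3(BJ)/def2-SVP in the gas phase that comes to -43.3 kcal/mol. How large is the shift in the barrier? Going from B3LYP-D3(BJ)/def2-SVP to B3LYP-D3(BJ)/def2-TZVP//B3LYP-D3(BJ)/def2-SVP, in electronic energy in the gas phase, raises the barrier, counted from the separated molecules, by 9.9 kcal/mol.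

A third level remains to be examined: PBE0-D3(BJ)/def2-TZVP, which keeps that basis set and exchanges the functional. What does it assign to the saddle point? Single points on the same geometries bring a barrier in electronic energy above the separated molecules at PBE0-D3(BJ)/def2-TZVP//B3LYP-D3(BJ)/def2-SVP in the gas phase that comes to 13.6 kcal/mol. The two sides are then separated by a reaction energy in electronic energy between the separate, relaxed molecules of the two sides at PBE0-D3(BJ)/def2-TZVP//B3LYP-D3(BJ)/def2-SVP in the gas phase that comes to -51.8 kcal/mol. One question is left, the shift against the level of the geometry. Going from B3LYP-D3(BJ)/def2-SVP to PBE0-D3(BJ)/def2-TZVP//B3LYP-D3(BJ)/def2-SVP, in electronic energy in the gas phase, raises the barrier, counted from the separated molecules, by 9.3 kcal/mol.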